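The bonds to make in `CC(=O)[C:2]#[N+:3][N-:9]C.C[C:1](c1cccs1)=[O:5]>>CC(=O)[C:2]1=[N:3][N:9](C)[C@@:1](C)(c2cccs2)[O:5]1` are C2-O5 and N9-C1. Nothing breaks outright: O5-C1 drops to a single bond, and C2-N3 drops from a triple to a double bond. The step drawn here, read from left to right, is a 1,3-dipolar cycloaddition of a nitrile imine to a carbonyl group. Partner A is `C[N-:9][N+:3]#[C:2]C(C)=O`, which bears C2, N3 and N9, and partner B is `C[C:1](=[O:5])c1cccs1`, which bears C1 and O5. As drawn, N3 carries a plus charge and N9 a minus charge. On partner A, C2 carries an acetyl group and N9 a methyl group. On partner B, C1 carries a methyl group and a thiophene ring. The product, `CC(=O)[C:2]1=[N:3][N:9](C)[C@@:1](C)(c2cccs2)[O:5]1`, is a five-membered ring holding C2, N3, N9, C1 and O5.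

What is open? How long are the new bonds at the saddle point, where does it lie between the two ends of the path, which pair of orbitals lies closer, and what does each partner pay to bend into shape?

Take the geometry. The saddle point has a single imaginary frequency of 314i cm-1 and lengths of 2.03 Å for C2-O5 and 2.23 Å for N9-C1 at the transition state. In the finished ring the same bonds show C2-O5 measuring 1.38 Å at the product end of the path and N9-C1 measuring 1.50 Å.

How far has each new bond come? The charges are IAO charges and the bond orders are of Wiberg's kind, in the IAO basis, at B3LYP-D3(BJ)/def2-SVP. In the calculation, C2-O5 stands at 27% of its change in bond order at the transition state, and N9-C1 stands at 26% of its change in bond order. At the transition state, C2-O5 and N9-C1 are about equally far along. And the bonds already present in the two partners? The optimised structure has C2-N3 with a bond order of 1.98 at the transition state, O5-C1 with a bond order of 1.51 and N9-N3 with a bond order of 1.45.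

Where on the path are we? The saddle point is early, and along the path the bonds change in one stage.

Now the energies. What follows is free energy (low modes after Grimme, 1 atm) at PBE0-D3(BJ)/def2-SVP on geometries from B3LYP-D3(BJ)/def2-SVP in the gas phase, with each barrier counted from the complex of the two partners, wherever nothing else is named. Which orbital pair is the closer one? The gap from the HOMO of partner A to the LUMO of partner B at B3LYP-D3(BJ)/def2-SVP, 4.6 eV, is smaller than the gap from the HOMO of partner B to the LUMO of partner A at B3LYP-D3(BJ)/def2-SVP, 5.4 eV. What does the bending cost? The electronic distortion energy of partner A at B3LYP-D3(BJ)/def2-SVP in the gas phase, 17.8 kcal/mol, is larger than that of partner B, 5.1 kcal/mol. Set beside that stands an electronic interaction energy of -21.5 kcal/mol between the two distorted partners at the transition state at B3LYP-D3(BJ)/def2-SVP in the gas phase.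

How high is the climb? The calculation gives a barrier that comes to 14.0 kcal/mol in free energy (low modes after Grimme, 1 atm) above the complex of the two partners at PBE0-D3(BJ)/def2-SVP//B3LYP-D3(BJ)/def2-SVP in the gas phase.

And where does the step end? At the ring, with a reaction energy of -33.9 kcal/mol in free energy (low modes after Grimme, 1 atm) between the minima at the two ends of the path at PBE0-D3(BJ)/def2-SVP//B3LYP-D3(BJ)/def2-SVP in the gas phase.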